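The reactant `C[C@@:2](c1ncco1)([CH2:7][CH:6]=[CH2:9])[CH:3]=[CH2:4]` is a diene whose two alkene arms meet at one carbon. C2 carries four carbon substituents: a methyl group, an oxazolyl ring, the vinyl group made of C3 and C4, and the allyl group that runs from C7 through C6 to C9. C4 and C9 are both terminal methylene carbons and bear no further group. In the product `C/[C:2](c1ncco1)=[CH:3]/[CH2:4][CH2:9][CH:6]=[CH2:7]` the methyl group and the oxazolyl ring sit on a double bond between C2 and C3, while C6 and C7 make up a terminal alkene at the other end of the chain.

Comparing the two drawings gives the bond changes. C9-C4 forms and C7-C2 breaks. C6-C7 rises to a double bond, and C2-C3 rises to a double bond. C9-C6 drops to a single bond, and C3-C4 drops to a single bond. The six reacting atoms close a ring of six atoms at the transition state, and its shape is a chair.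

What would one expect from the structures alone? The forecaster reasoned that the decisive atom is C2, the quaternary carbon whose sigma bond is cleaved. It reasoned that C2 would take on radical-like character as C7-C2 lengthens, and that the oxazolyl ring would spread this character out. Cleavage should therefore be cheap, whereas the new bond between two unsubstituted methylene carbons would have no such help. The forecaster concluded that C7-C2 would change before C9-C4. It thought that the two changes would nevertheless stay coupled, so that the path would run in one stage with no intermediate. The forecaster judged the reaction to be favourable, since the product should profit from a trisubstituted alkene conjugated with the ring. The forecaster inferred that the transition state would lie midway along the path. It argued that the ring substituent at the breaking bond should bring the barrier below that of an unsubstituted rearrangement of the same kind.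

Two conventions are needed for following the path. On energies, what follows is electronic energy at B3LYP-D3(BJ)/def2-SVP in the gas phase wherever nothing else is named, with each barrier counted from the minimum at the reactant end of the path. On bonding, bond orders are Wiberg bond orders in the IAO basis and charges are IAO charges.

The place to look is the middle of the path, where both sigma bonds are partial: 50% into the stretch of the path in which the bonds change, the electronic energy at B3LYP-D3(BJ)/def2-SVP in the gas phase stands at 26.1 kcal/mol above the minimum at the reactant end of the path; C9-C4 is 2.25 Å long (bond order 0.34), C7-C2 is 2.14 Å long (0.43). Regarding the location of the saddle point, the blind forecast that the transition state would be central holds: judged by how far the bond changes have come, the transition state is central. For the sequence of the two sigma bonds, the forecast that C7-C2 would change before C9-C4 along the path has the numbers leaning in its favour: they put C7-C2 ahead, though not by enough on every measure for a firm call.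

At the top of the profile the calculation finds a 26.2 kcal/mol barrier in electronic energy above the minimum at the reactant end of the path at B3LYP-D3(BJ)/def2-SVP in the gas phase. A single-point energy on the same geometries yields a 35.0 kcal/mol barrier in electronic energy above the minimum at the reactant end of the path at ωB97M-V/def2-TZVP//B3LYP-D3(BJ)/def2-SVP in the gas phase. As to the height, the blind forecast of 28.0 kcal/mol for the barrier in electronic energy above the minimum at the reactant end of the path at B3LYP-D3(BJ)/def2-SVP in the gas phase lies 1.8 kcal/mol over the calculated value and counts as a hit.

What remains is the product end, where the distance between C7 and C2 and the new link between C9 and C4 are to be inspected: 96% into the stretch of the path in which the bonds change, the electronic energy at B3LYP-D3(BJ)/def2-SVP in the gas phase stands at 5.1 kcal/mol above the minimum at the reactant end of the path; C9-C4 is 1.67 Å long (bond order 0.90), C7-C2 is 2.56 Å long (0.05). The blind forecast that the path would run in one stage holds: the path runs in one stage.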